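The forecaster reasoned from `CC(=O)N[c:6]1o[cH:7][cH:5][cH:8]1.FC(F)C[CH:3]=[O:9]>>CC(=O)N[C@@:6]12O[C@@H:7]([CH:5]=[CH:8]1)[C@H:3](CC(F)F)[O:9]2` that the acetamido group on C6 would donate into the furan ring and gather nucleophilic character at C7. As drawn, from left to right, this step is a hetero-Diels-Alder reaction of a diene with a heterodienophile. Partner A is `CC(=O)N[c:6]1[cH:8][cH:5][cH:7]o1`, which bears C5, C6, C7 and C8, and partner B is `[O:9]=[CH:3]CC(F)F`, which bears C3 and O9. The forecaster thought that the aldehyde carbon C3 should be the electrophilic end of the carbonyl group, further activated by the difluoroethyl chain. The forecaster concluded that C7-C3 should be well advanced at the transition state and that C6-O9 should still be long. The forecaster argued that disrupting the furan ring should cost energy and that a carbonyl group should be a weaker partner than an activated alkene. The forecaster reasoned that the favourable pairing of the two reacting ends should offset this cost. The barrier should then reflect a trade-off between these effects. The forecaster inferred that the transition state should be central overall, with one bond substantially formed and the other still loose.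

Two bonds form, C7-C3 and C6-O9, and at the saddle point the reacting atoms make up a ring of six atoms on an exo path. In the product C5-C8 rises to a double bond, while C7-C5, C8-C6 and C3-O9 each drop to a single bond. What distance separates the two carbon atoms of the new bond? The path runs to C7-C3 at 1.57 Å at the product end of the path, and the optimised saddle point has C7-C3 at 1.81 Å at the transition state. The forecast of 2.02 Å for C7-C3 proved 0.21 Å too long. And the carbon-oxygen bond? The product end supplies C6-O9 at 1.47 Å at the product end of the path, and the saddle point has C6-O9 at 2.16 Å at the transition state. The forecast of 2.45 Å for C6-O9 proved 0.29 Å too long.

The electronic structure of the saddle point comes next. By bond order is meant the Wiberg bond order in the IAO basis, by charge the IAO charge, at B3LYP-D3(BJ)/def2-SVP. The forming bonds appear with C7-C3 with a bond order of 0.63 at the transition state and C6-O9 with a bond order of 0.25. Inside the furan ring the saddle point has C5-C8 with a bond order of 1.63, C7-C5 with a bond order of 1.17 and C8-C6 with a bond order of 1.20. The aldehyde group contributes C3-O9 with a bond order of 1.33. C7-C3 has made 67% of its change in bond order, and C6-O9 has made 29% of its change in bond order. On average the two forming bonds stand at 48% of their change in bond order. The blind forecast that the transition state would be central holds: the saddle point is central. What happens to the charge between the two molecules? Partner A has given up 0.39 e of charge at the transition state, and partner B has taken up 0.39 e of charge at the transition state.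

What remains is the energy of the step. The level is ωB97M-V/def2-TZVP//B3LYP-D3(BJ)/def2-SVP in the gas phase, the energies are given in electronic energy and a barrier is counted from the separated molecules, unless something else is named. Reshaping the molecules for the saddle point carries an electronic distortion energy of partner A of 26.0 kcal/mol at B3LYP-D3(BJ)/def2-SVP in the gas phase. Beside it stands an electronic distortion energy of partner B of 22.2 kcal/mol at B3LYP-D3(BJ)/def2-SVP in the gas phase. The saddle point also carries an electronic interaction energy of -33.6 kcal/mol between the two distorted partners at the transition state at B3LYP-D3(BJ)/def2-SVP in the gas phase. Across the whole step the calculation gives a reaction energy of -4.5 kcal/mol at ωB97M-V/def2-TZVP//B3LYP-D3(BJ)/def2-SVP in the gas phase, in electronic energy, between the separate, relaxed molecules of the two sides. Two values describe the climb to the saddle point. One comes out as a barrier of 14.7 kcal/mol at B3LYP-D3(BJ)/def2-SVP in the gas phase, in electronic energy, above the separated molecules. The other is a barrier of 16.2 kcal/mol at ωB97M-V/def2-TZVP//B3LYP-D3(BJ)/def2-SVP in the gas phase, in electronic energy, above the separated molecules. The blind forecast of 22.0 kcal/mol for the barrier in electronic energy above the separated molecules at ωB97M-V/def2-TZVP//B3LYP-D3(BJ)/def2-SVP in the gas phase proved 5.8 kcal/mol too high.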